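The bonds to be made and broken can be read from the reaction as drawn, `C[N:6](C)[C:5][CH2:7]Oc1ccccc1>>C[N:6](C)/[CH:5]=[CH:7]/Oc1ccccc1`: H7-C5 forms and H7-C7 breaks. As drawn, from left to right, this step is a 1,2-shift of hydrogen in a singlet carbene.

On the left, C5 carries N6 of the dimethylamino group and one further neighbour, C7, and it bears no hydrogen. C7 carries the oxygen of the phenoxy group and two hydrogens, one of them H7. On the right, C5 holds the former H7, C7 keeps one hydrogen, and C7-C5 rises to a double bond.

How high is the saddle point that separates these two structures? What does "the barrier" of that one saddle point amount to when the energy is evaluated in different ways? How far does the number move with the level of theory, and how far when a continuum medium replaces the gas phase? Where does the step end in energy?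

Any answer needs a stated convention, and here barriers are counted from the reactant at its lowest located minimum; unless something else is named they are given in electronic energy, in the gas phase, at ωB97M-V/def2-TZVP//B3LYP-D3(BJ)/def2-SVP. On that footing, H7 passing from C7 to C5 meets a 36.6 kcal/mol barrier in electronic energy above the reactant at its lowest located minimum at ωB97M-V/def2-TZVP//B3LYP-D3(BJ)/def2-SVP in the gas phase.

That figure is one of several belonging to this one saddle point. Five evaluations stand beside each other: keeping the structures of the saddle point and of the minima on both sides as B3LYP-D3(BJ)/def2-SVP gave them, the barrier in electronic energy above the reactant at its lowest located minimum in the gas phase is 34.1 kcal/mol at B3LYP-D3(BJ)/def2-SVP, 36.7 kcal/mol at M06-2X/6-31G(d), 37.0 kcal/mol at ωB97X-D/6-311+G(d,p), 34.3 kcal/mol at ωB97X-D/def2-SVP and 36.6 kcal/mol at ωB97M-V/def2-TZVP.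

The level that supplied the geometries serves as the reference for three comparisons. Set against B3LYP-D3(BJ)/def2-SVP, M06-2X/6-31G(d)//B3LYP-D3(BJ)/def2-SVP raises the barrier, counted from the reactant at its lowest located minimum, by 2.6 kcal/mol, both in electronic energy in the gas phase. The next comparison brings in another functional and another basis set: set against B3LYP-D3(BJ)/def2-SVP, ωB97X-D/6-311+G(d,p)//B3LYP-D3(BJ)/def2-SVP raises the barrier, counted from the reactant at its lowest located minimum, by 2.9 kcal/mol, both in electronic energy in the gas phase. The third keeps that functional and changes the basis set: set against B3LYP-D3(BJ)/def2-SVP, ωB97X-D/def2-SVP//B3LYP-D3(BJ)/def2-SVP moves the barrier, counted from the reactant at its lowest located minimum, by 0.2 kcal/mol, which counts as about the same, both in electronic energy in the gas phase.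

The medium comes last, beginning with two continuum treatments of one solvent. Going from the gas phase to a conductor-like polarizable continuum model of acetonitrile at B3LYP-D3(BJ)/def2-SVP, in electronic energy, raises the barrier, counted from the reactant at its lowest located minimum, by 1.8 kcal/mol. With the second treatment of that solvent, going from the gas phase to the SMD (solvation model based on density) continuum model of acetonitrile at B3LYP-D3(BJ)/def2-SVP, in electronic energy, raises the barrier, counted from the reactant at its lowest located minimum, by 2.3 kcal/mol. A second solvent enters through one model: going from the gas phase to the SMD (solvation model based on density) continuum model of toluene at B3LYP-D3(BJ)/def2-SVP, in electronic energy, raises the barrier, counted from the reactant at its lowest located minimum, by 1.1 kcal/mol.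

The path ends at the minimum of `C[N:6](C)/[CH:5]=[CH:7]/Oc1ccccc1`, where the former H7 stands on C5. The step shows a reaction energy of -34.5 kcal/mol in electronic energy between the minima at the two ends of the path at B3LYP-D3(BJ)/def2-SVP in the gas phase. The path has a reaction energy of -30.0 kcal/mol in electronic energy between the minima at the two ends of the path at ωB97M-V/def2-TZVP//B3LYP-D3(BJ)/def2-SVP in the gas phase.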